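This discussion concerns one step, drawn with its reacting atoms labelled as `CC[C:7]#[N+:4][CH2-:9].NC(=O)[CH:3]=[CH2:2]>>CC[C:7]1=[N:4][CH2:9][CH2:2][C@@H:3]1C(N)=O`. Read from the left, the first reactant holds a chain of C7, N4 and C9 with an ethyl group at one end. C7 bears that ethyl group and is joined to N4 by a triple bond. N4 carries a formal positive charge, and its other neighbour, C9, is a methylene end with a formal negative charge and no substituent of its own. The second reactant has a carbon-carbon double bond between C3 and C2. C3 bears the primary amide group, attached through the amide carbon, and C2 is a methylene end. Each reactant thus offers one substituted end and one methylene end.

The drawn product pairs these ends. C7, the ethyl-bearing carbon, is bonded to C3, the amide-bearing carbon, and C9 is bonded to C2, so the two methylene ends are neighbours. C7-C3 and C9-C2 are thus two new bonds, both formed in the same step, and C3-C2 drops to a single bond. The product, `CC[C:7]1=[N:4][CH2:9][CH2:2][C@@H:3]1C(N)=O`, is a five-membered ring built from C7, N4, C9, C2 and C3. The triple bond of the reactant stands in that ring as a carbon-nitrogen double bond, and N4 and C9 carry no formal charge there. C3 is a stereocentre in the drawn product, holding a hydrogen, the amide group and its two ring neighbours, while the ethyl group stays on C7. Between the reactants and this ring lies one saddle point, with the amide carbonyl group s-trans to the reacting C3-C2 double bond, and its barrier is the subject of what remains.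

No structure was relaxed in a solvent: each number there rests on single points at the gas-phase geometries and is set against the gas phase; energies are electronic, at B3LYP-D3(BJ)/def2-SVP, the barrier counted from the complex of the two partners; 0.5 kcal/mol or less counts as about the same. The calculation finds for this step a barrier of 3.5 kcal/mol in the gas phase. In the conductor-like model acetonitrile raises the barrier by 0.6 kcal/mol and toluene raises it by 0.3 kcal/mol: the second counts as about the same as in the gas phase. In SMD acetonitrile raises the barrier by 1.3 kcal/mol and toluene raises it by 0.6 kcal/mol. For acetonitrile SMD leaves the barrier 0.7 kcal/mol above the conductor-like model's, the larger of the two gaps between the models. Charges are IAO charges. The labelled atoms are C7, N4 and C9 of the ethyl-bearing reactant and C3 and C2 of the amide-bearing one; at them C7-C3 and C9-C2 form, and C3-C2 drops to a single bond. At the transition state the labelled atoms bear 0.11 e more charge, signs aside, than at the reactant end of the path. In every 100 steps computed alike whose labelled atoms bear over 0.10 e more charge, signs aside, at the transition state, acetonitrile in the conductor-like model lowers the barrier in 73, raises it in 7 and leaves it about the same in 20: this step belongs to the 7 with the higher barrier; in SMD acetonitrile raises this step's barrier.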